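What has to be made and broken in `Br[C:3]([CH:4]=[CH2:9])=[CH2:2].COC[CH:1]=[S:8]>>COC[C@H:1]1[CH2:9][CH:4]=[C:3](Br)[CH2:2][S:8]1`, and how high is the barrier?

C9-C1 and C2-S8 are the two bonds to be made, and none of the drawn bonds breaks. The step drawn here, read from left to right, is a hetero-Diels-Alder reaction of a diene with a thiocarbonyl compound. The diene `[CH2:9]=[CH:4][C:3](=[CH2:2])Br` is a chain of four carbons, C2, C3, C4 and C9, with the double bonds C3-C2 and C9-C4 joined through the single bond C4-C3. Bromine sits on C3, C4 bears one hydrogen, and C2 and C9 are the two methylene ends. The partner `COC[CH:1]=[S:8]` is a thioaldehyde: C1 carries a double bond to S8, one hydrogen and a methoxymethyl group. C3-C2 drops to a single bond, C9-C4 drops to a single bond, and C1-S8 drops to a single bond, while C4-C3 rises to a double bond. The product `COC[C@H:1]1[CH2:9][CH:4]=[C:3](Br)[CH2:2][S:8]1` is a six-membered ring closed by the two new bonds: S8 now bears C1 and C2, C1 is a stereocentre carrying the methoxymethyl group, and C3, with its bromine, is an alkene carbon of the ring.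

Both barriers count from the separated molecules, at B3LYP-D3(BJ)/def2-SVP, with geometries and harmonic frequencies of that level, as ideal gases at 298.15 K and 1 atm each; in this class two molecules meet at the saddle point. The transition state computed for this step is the exo one; the endo one lies lower in energy. To the electronic barrier are added the changes in zero-point energy and thermal enthalpy and the entropy term, which is minus the temperature times the change in entropy. The correction of +14.1 kcal/mol carries this step's electronic barrier, 3.3 kcal/mol, to the barrier in free energy, 17.4 kcal/mol. Taken alone the entropy term amounts to +13.2 kcal/mol; joining two freely moving molecules into one unit at the saddle point trades translation and rotation for vibration. Over 148 counted steps of the class: a median correction of +14.7 kcal/mol, +13.8 kcal/mol to +15.8 kcal/mol for four in five; this step's correction lies inside that range. The electronic barrier of a further step, raised by 14.7 kcal/mol, estimates the barrier in free energy; the margin, 1.1 kcal/mol, was enough for at least four in five counted steps. On this step the rule predicts 18.0 kcal/mol, the calculation finds 17.4 kcal/mol, 0.6 kcal/mol away, inside the margin.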